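A: Start with `CC(C)(C)[S@:3](=[O:8])[S:6][CH2:9]c1cccc(F)c1`. A tert-butyl group sits on S3, which also carries O8 and is bonded to S6. S6 is bonded to C9, a carbon that bears H9 and a fluorophenyl ring.

B: And the step itself?

A: As drawn, it is `CC(C)(C)[S@:3](=[O:8])[S:6][CH2:9]c1cccc(F)c1>>CC(C)(C)[S:3][OH:8].Fc1cccc([CH:9]=[S:6])c1`. H9-O8 forms, while H9-C9 and S6-S3 break. C9-S6 rises to a double bond, and S3-O8 drops to a single bond. At the transition state, S3, O8, H9, C9 and S6 form a ring of five atoms.

B: So there is one saddle point. How high is it, and does "the barrier" stay one number when the kind of energy, the level or the medium is changed?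

A: First, the name of the step. The step drawn here, read from left to right, is a syn elimination of a thiosulfinate over five centres, giving a thiocarbonyl compound and a sulfenic acid.

B: Now the height.

A: Unless something else is named, barriers are counted from the reactant at its lowest located minimum and given in electronic energy, in the gas phase, at ωB97M-V/def2-TZVP//B3LYP-D3(BJ)/def2-SVP. The step has a barrier of 24.3 kcal/mol at ωB97M-V/def2-TZVP//B3LYP-D3(BJ)/def2-SVP in the gas phase, in electronic energy, above the reactant at its lowest located minimum.

B: What comes beside that number?

A: Next comes a barrier of 20.8 kcal/mol at ωB97M-V/def2-TZVP//B3LYP-D3(BJ)/def2-SVP in the gas phase, in electronic energy with zero-point energy, above the reactant at its lowest located minimum.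

B: What exactly is the enthalpy of activation?

A: It is the heat taken up at constant pressure in passing from the reactant to the transition state. For this step, the calculation puts it at a barrier of 20.5 kcal/mol at ωB97M-V/def2-TZVP//B3LYP-D3(BJ)/def2-SVP in the gas phase, in enthalpy, above the reactant at its lowest located minimum.

B: And beyond enthalpy?

A: The step then shows a barrier of 21.3 kcal/mol at ωB97M-V/def2-TZVP//B3LYP-D3(BJ)/def2-SVP in the gas phase, in free energy (harmonic, 1 atm), above the reactant at its lowest located minimum. With the other standard state, it shows a barrier of 21.3 kcal/mol at ωB97M-V/def2-TZVP//B3LYP-D3(BJ)/def2-SVP in the gas phase, in free energy (harmonic, 1 M), above the reactant at its lowest located minimum.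

B: What about the treatment of the low modes?

A: That version gives a barrier of 21.1 kcal/mol at ωB97M-V/def2-TZVP//B3LYP-D3(BJ)/def2-SVP in the gas phase, in free energy (low modes after Grimme, 1 atm), above the reactant at its lowest located minimum. Its counterpart is a barrier of 21.1 kcal/mol at ωB97M-V/def2-TZVP//B3LYP-D3(BJ)/def2-SVP in the gas phase, in free energy (low modes after Grimme, 1 M), above the reactant at its lowest located minimum.

B: Keep the geometries and change the level. What then?

A: Level after level on the same structures (the saddle point and the minima on both sides, from B3LYP-D3(BJ)/def2-SVP), the barrier in electronic energy above the reactant at its lowest located minimum in the gas phase reads 14.8 kcal/mol at B3LYP-D3(BJ)/def2-SVP, 14.5 kcal/mol at PBE0-D3(BJ)/def2-SVP, 20.7 kcal/mol at PBE0-D3(BJ)/def2-TZVP, 24.4 kcal/mol at ωB97X-D/def2-TZVP and 24.3 kcal/mol at ωB97M-V/def2-TZVP.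

B: How does each compare with the level of the geometry?

A: With B3LYP-D3(BJ)/def2-SVP as the reference, PBE0-D3(BJ)/def2-SVP//B3LYP-D3(BJ)/def2-SVP moves the barrier, counted from the reactant at its lowest located minimum, by no more than 0.3 kcal/mol, in electronic energy in the gas phase: the two values count as about the same. Next, with B3LYP-D3(BJ)/def2-SVP as the reference, PBE0-D3(BJ)/def2-TZVP//B3LYP-D3(BJ)/def2-SVP gives a barrier, counted from the reactant at its lowest located minimum, that is 5.9 kcal/mol higher, in electronic energy in the gas phase. Finally, with B3LYP-D3(BJ)/def2-SVP as the reference, ωB97X-D/def2-TZVP//B3LYP-D3(BJ)/def2-SVP gives a barrier, counted from the reactant at its lowest located minimum, that is 9.6 kcal/mol higher, in electronic energy in the gas phase.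

B: And the continuum media?

A: At B3LYP-D3(BJ)/def2-SVP, in electronic energy, a conductor-like polarizable continuum model of acetonitrile in place of the gas phase moves the barrier, counted from the reactant at its lowest located minimum, by 0.8 kcal/mol: the two values count as about the same. Likewise, at B3LYP-D3(BJ)/def2-SVP, in electronic energy, the SMD (solvation model based on density) continuum model of acetonitrile in place of the gas phase moves the barrier, counted from the reactant at its lowest located minimum, by 0.3 kcal/mol: the two values count as about the same. For the other solvent, at B3LYP-D3(BJ)/def2-SVP, in electronic energy, a conductor-like polarizable continuum model of toluene in place of the gas phase moves the barrier, counted from the reactant at its lowest located minimum, by 0.4 kcal/mol: the two values count as about the same. Its second model completes the set: at B3LYP-D3(BJ)/def2-SVP, in electronic energy, the SMD (solvation model based on density) continuum model of toluene in place of the gas phase moves the barrier, counted from the reactant at its lowest located minimum, by 0.1 kcal/mol: the two values count as about the same.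

B: Where does the step lead?

A: The step shows a reaction energy of 5.4 kcal/mol at B3LYP-D3(BJ)/def2-SVP in the gas phase, in electronic energy, between the minima at the two ends of the path. The path has a reaction energy of 15.3 kcal/mol at ωB97M-V/def2-TZVP//B3LYP-D3(BJ)/def2-SVP in the gas phase, in electronic energy, between the minima at the two ends of the path.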